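Two bonds have to be made in `C[C:4]#[N+:1][S-:8].CC[C:6]#[C:5]C(=O)OC>>CC[c:6]1[s:8][n:1][c:4](C)[c:5]1C(=O)OC`: C4-C5 and S8-C6. C4-N1 and C5-C6, each a triple bond as drawn, both end up as bonds of the new ring. In the nitrile sulfide, C4 carries a methyl group, N1 bears the positive formal charge, and S8, bonded to N1, bears the negative one. In the alkyne, C5 carries the ester group and C6 the ethyl group. The ethyl group therefore ends up on the ring carbon bonded to sulfur.

As drawn, from left to right, this step is a 1,3-dipolar cycloaddition of a nitrile sulfide to an alkyne.

How high is the barrier to this step? What happens to that figure when the kind of energy changes, and what happens when the zero of the count moves? The saddle point stays one and the same structure throughout this discussion; the questions concern how its height is quoted.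

The level is ωB97M-V/def2-TZVP//B3LYP-D3(BJ)/def2-SVP in the gas phase and the energies are given in electronic energy, unless something else is named; a barrier is counted from the separated molecules. The calculation places at the saddle point a barrier in electronic energy above the separated molecules at ωB97M-V/def2-TZVP//B3LYP-D3(BJ)/def2-SVP in the gas phase that comes to 6.9 kcal/mol. The next kind of energy brings a barrier in electronic energy with zero-point energy above the separated molecules at ωB97M-V/def2-TZVP//B3LYP-D3(BJ)/def2-SVP in the gas phase that comes to 7.6 kcal/mol. Enthalpy comes after it, with a barrier in enthalpy above the separated molecules at ωB97M-V/def2-TZVP//B3LYP-D3(BJ)/def2-SVP in the gas phase that comes to 7.2 kcal/mol. Free energy then brings a barrier in free energy (harmonic, 1 atm) above the separated molecules at ωB97M-V/def2-TZVP//B3LYP-D3(BJ)/def2-SVP in the gas phase that comes to 20.2 kcal/mol.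

The treatment of low modes after Grimme gives each vibration an entropy between that of a harmonic oscillator and that of a free rotor, closer to the rotor the softer the vibration, while zero-point energy and enthalpy stay harmonic. The saddle point then carries a barrier in free energy (low modes after Grimme, 1 atm) above the separated molecules at ωB97M-V/def2-TZVP//B3LYP-D3(BJ)/def2-SVP in the gas phase that comes to 20.3 kcal/mol. The standard state is the last setting, and the two values that belong to it are a barrier in free energy (harmonic, 1 M) above the separated molecules at ωB97M-V/def2-TZVP//B3LYP-D3(BJ)/def2-SVP in the gas phase that comes to 18.3 kcal/mol and a barrier in free energy (low modes after Grimme, 1 M) above the separated molecules at ωB97M-V/def2-TZVP//B3LYP-D3(BJ)/def2-SVP in the gas phase that comes to 18.4 kcal/mol.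

From where is the barrier counted? The same saddle point also stands at a barrier in electronic energy above the complex of the two partners at ωB97M-V/def2-TZVP//B3LYP-D3(BJ)/def2-SVP in the gas phase that comes to 15.7 kcal/mol. Free energy appears on this zero as well, with a barrier in free energy (harmonic, 1 atm) above the complex of the two partners at ωB97M-V/def2-TZVP//B3LYP-D3(BJ)/def2-SVP in the gas phase that comes to 18.4 kcal/mol and a barrier in free energy (low modes after Grimme, 1 atm) above the complex of the two partners at ωB97M-V/def2-TZVP//B3LYP-D3(BJ)/def2-SVP in the gas phase that comes to 17.0 kcal/mol. Counted from the complex of the two partners the barrier in electronic energy at B3LYP-D3(BJ)/def2-SVP in the gas phase is 11.3 kcal/mol higher than counted from the separated molecules. Keep basis-set superposition in mind: with a double-zeta basis, partners that sit close use each other's basis functions, so the complex and the saddle point both come out a few kcal/mol too low relative to the separated molecules.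

The step has a reaction energy in electronic energy between the minima at the two ends of the path at ωB97M-V/def2-TZVP//B3LYP-D3(BJ)/def2-SVP in the gas phase that comes to -80.4 kcal/mol. It also has a reaction energy in electronic energy between the minima at the two ends of the path at B3LYP-D3(BJ)/def2-SVP in the gas phase that comes to -73.4 kcal/mol.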